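`CCC(=O)[N-:5][N+:7](C)=[CH2:6].CC(=O)O[CH:1]=[CH2:4]>>CCC(=O)[N:5]1[N:7](C)[CH2:6][CH2:4][C@H:1]1OC(C)=O`

`CCC(=O)[N-:5][N+:7](C)=[CH2:6].COC(=O)[CH:1]=[CH2:4]>>CCC(=O)[N:5]1[N:7](C)[CH2:6][CH2:4][C@H:1]1C(=O)OC`

The two reactions shown share their class: either one, taken from left to right as drawn, is a 1,3-dipolar cycloaddition of an azomethine imine to an alkene.

Both the acetoxy member and the methoxycarbonyl member start from the same azomethine imine, with a formal minus on N5, a formal plus on N7, and a double bond from N7 to the methylene carbon C6. The left-hand side of each reaction is this dipole plus one alkene, whose double bond runs from the methylene carbon C4 to C1. The right-hand side is one neutral molecule, a five-membered ring with two nitrogens side by side. That ring is made up of N5, N7, C6, C4 and C1. Two bonds form, the same pair in both members: C6-C4 and N5-C1. C6-N7 drops to a single bond, and C4-C1 drops to a single bond.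

The one thing swapped is the group on C1. In the acetoxy member, that group is joined to C1 through its single-bonded oxygen; in the methoxycarbonyl member, through its carbonyl carbon. On the left-hand side, the group sits on an alkene carbon, at one end of the C4-C1 double bond. On the right-hand side, it sits on the ring carbon bonded to N5 and C4. On both sides, then, it stands directly on an atom whose bonds change.

One definition serves both members: right-hand side less left-hand side, taken between the separate, relaxed molecules of the two sides; the structures of reactants and products were optimised once, in the gas phase, and both media use them; the level B3LYP-D3(BJ)/def2-SVP and electronic energy are common to the four reaction energies; which member has the lower, that is the more negative, reaction energy is said only for differences above 1.0 kcal/mol. In the gas phase, -50.6 kcal/mol is computed as the reaction energy of the acetoxy member, -47.8 kcal/mol as that of the methoxycarbonyl member; the difference comes to 2.8 kcal/mol, and the lower value belongs to the acetoxy member. Taken in a conductor-like polarizable continuum model of toluene, the reaction energy is -49.2 kcal/mol in the acetoxy member's case and -46.3 kcal/mol in the methoxycarbonyl member's; the difference comes to 2.9 kcal/mol, and the lower value belongs to the acetoxy member. Run the methoxycarbonyl member's reaction forwards and the acetoxy member's backwards, on paper: the energy of that exchange is the methoxycarbonyl member's reaction energy less the acetoxy member's. The shifts from the gas phase to the conductor-like model of toluene are +1.4 kcal/mol (the acetoxy member) and +1.5 kcal/mol (the methoxycarbonyl member); with its sign, the difference is +2.8 kcal/mol before and +2.9 kcal/mol after the change, 0.1 kcal/mol apart. The count for this class covers 288 pairs built from 303 reactions: signs aside, the median is 2.9 kcal/mol for a reaction energy's shift and 0.4 kcal/mol for a difference's change, and 0.8 kcal/mol bounds the change in eight pairs out of ten; a lower member is named in the gas phase in 200 pairs; in the conductor-like model of toluene that member stays lower in 184, gives way in none, and the call is too close in 16; the pairs counted for the class include this pair. If a pair is a new one of this class, take the difference in the conductor-like model of toluene to be its value in the gas phase: within 0.8 kcal/mol of that value eight times out of ten; of the 200 ranked pairs the ranking survives in 184; a difference changes by 0.4 kcal/mol in the median, a reaction energy on its own shifts by 2.9 kcal/mol: at least twice as much; what is measured is the change of medium, not the error of the continuum model. The rule, applied to this pair, misses by 0.1 kcal/mol, within the 0.8 kcal/mol allowed; the ranking is the same both times: the acetoxy member lies lower in the gas phase and in the conductor-like model of toluene.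

How often such an estimate holds was counted on some computed cases of the class; for further cases it may hold less often.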